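The 4-(methoxycarbonyl)phenyl member: `COC(=O)c1ccc([CH:9]2[CH:8]=[CH:3][CH2:7][CH:1]=[CH:2]2)cc1>>COC(=O)c1ccc(-[c:9]2[cH:8][cH:3][cH:7][cH:1][cH:2]2)cc1.[H][H]`

The difluoromethyl member: `FC(F)[CH:9]1[CH:8]=[CH:3][CH2:7][CH:1]=[CH:2]1>>FC(F)[c:9]1[cH:8][cH:3][cH:7][cH:1][cH:2]1.[H][H]`

Taken from left to right as drawn, each of the two reactions is a loss of dihydrogen from a cyclohexa-1,4-diene to an arene.

Both reactions make the same change at the same six ring carbons, so one description serves for the pair. On the left-hand side of each stands a single molecule, a six-membered ring with its two double bonds at C8-C3 and C1-C2. C9 and C7 are the two ring carbons between those double bonds. C9 carries H9 and the group; C7 carries H7 and a second hydrogen. On the right-hand side stand two molecules: the arene, which carries the group, and dihydrogen.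

The new bond is H9-H7, and it makes the dihydrogen. H9-C9 breaks and C7-H7 breaks, so each of those two carbons gives up one hydrogen. In the ring, C9-C8, C9-C2, C3-C7 and C7-C1, drawn single on the left, gain double-bond character. C8-C3 and C1-C2 stop being plain double bonds, and on the right all six ring bonds are drawn alike as arene bonds.

The one thing changed from member to member is the group on C9. In the 4-(methoxycarbonyl)phenyl member it is a phenyl ring, bonded to C9 through a ring carbon, with a methyl ester on the opposite ring position. In the difluoromethyl member it is a single carbon bearing two fluorines and one hydrogen. On both sides the group sits on an atom whose bonds change: on the left on C9 beside H9, on the right on that same carbon, now an arene carbon with no hydrogen. It stands next to C8 and C2 and across the ring from C7.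

Only the level changes; the reaction energies stay electronic and in the gas phase; one definition serves both members: right-hand side less left-hand side, taken between the separate, relaxed molecules of the two sides; the four numbers rest on the structures optimised at B3LYP-D3(BJ)/def2-SVP; reaction energies are ranked with their signs, the more negative being the lower, and not ranked at 1.0 kcal/mol or less apart.

Taken at M06-2X/def2-TZVP, the reaction energy is -3.8 kcal/mol in the 4-(methoxycarbonyl)phenyl member's case and 1.2 kcal/mol in the difluoromethyl member's: a difference of 5.0 kcal/mol, and the 4-(methoxycarbonyl)phenyl member lies lower.

At ωB97M-V/def2-TZVP the 4-(methoxycarbonyl)phenyl member shows a reaction energy of -1.7 kcal/mol, the difluoromethyl member one of 2.7 kcal/mol: the 4-(methoxycarbonyl)phenyl member is lower in reaction energy by 4.4 kcal/mol.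

On paper, the difluoromethyl member's reaction forwards and the 4-(methoxycarbonyl)phenyl member's backwards add up to an exchange, whose energy is the difluoromethyl member's reaction energy less the 4-(methoxycarbonyl)phenyl member's.

Putting ωB97M-V/def2-TZVP in place of M06-2X/def2-TZVP shifts the 4-(methoxycarbonyl)phenyl member's reaction energy by +2.1 kcal/mol and the difluoromethyl member's by +1.5 kcal/mol; the difference was +5.0 kcal/mol and becomes +4.4 kcal/mol: a change of 0.6 kcal/mol.

For this class the count runs over 107 pairs, which draw on 71 reactions: the median sizes are 1.5 kcal/mol for the shift of a reaction energy and 0.1 kcal/mol for the change of a difference; in eight pairs out of ten the change stays at 0.2 kcal/mol or less; for the 45 pairs that can be ranked at M06-2X/def2-TZVP, the ranking at ωB97M-V/def2-TZVP is the same in 43, reversed in none and too close to call in 2; the pairs counted for the class include this pair.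

If a pair is a new one of this class, no correction is applied: the difference at M06-2X/def2-TZVP is taken over at ωB97M-V/def2-TZVP, and eight times out of ten that misses by 0.2 kcal/mol or less; of the 45 ranked pairs the ranking survives in 43; a difference changes by 0.1 kcal/mol in the median, a reaction energy on its own shifts by 1.5 kcal/mol: at least twice as much; the 0.2 kcal/mol reflects how the differences scatter, not how accurate either level is.

For this pair the rule is off by 0.6 kcal/mol, a miss outside the 0.2 kcal/mol that covers eight pairs in ten; the 4-(methoxycarbonyl)phenyl member stays the lower member, at M06-2X/def2-TZVP and at ωB97M-V/def2-TZVP.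

How often such an estimate holds was counted on some computed cases of the class; for further cases it may hold less often.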